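`c1ccc([C:5]([CH:7]=[C:1]=[O:10])=[O:9])cc1.COC(=O)[CH:3]=[O:8]>>COC(=O)[C@H:3]1[O:9][C:5](c2ccccc2)=[CH:7][C:1](=[O:10])[O:8]1`

`c1ccc([C:5]([CH:7]=[C:1]=[O:10])=[O:9])cc1.C1CC1[CH:3]=[O:8]>>c1ccc([C:5]2=[CH:7][C:1](=[O:10])[O:8][C@H:3](C3CC3)[O:9]2)cc1`

One class holds both reactions shown: taken from left to right as drawn, either one is a [4+2] cycloaddition of an alpha-oxoketene with a carbonyl compound to a 1,3-dioxin-4-one.

One swap separates these two: the group on C3 is an ester group, methoxycarbonyl, in the methoxycarbonyl member and a three-membered carbon ring, cyclopropyl, in the cyclopropyl member. Left-hand side, both members: the same alpha-oxoketene, with its ketone carbon C5 double-bonded to O9 and joined through C7 to the ketene carbon C1, plus a carbonyl compound with C3 double-bonded to O8. Right-hand side: a single molecule in each member. Each product contains a six-membered ring. Going round it: C3, O9, C5, C7, C1, O8, back to C3.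

New on the right are two bonds, O9-C3 and C1-O8. No atom pair that is linked on the left comes apart; what disappears is double bonds. O9-C5 drops to a single bond. C7-C1 drops to a single bond. C3-O8 drops to a single bond. C5-C7 rises to a double bond.

Position of the swapped group: directly on C3, an atom whose bonds change, on both sides. On the left, C3 is the carbonyl carbon of the partner. On the right, C3 is the ring carbon between O8 and O9.

Which member has the lower, that is the more negative, reaction energy is said only for differences above 1.0 kcal/mol; at neither level is a structure relaxed again: reactants and products stand as optimised at B3LYP-D3(BJ)/def2-SVP; right-hand side less left-hand side, taken between the separate, relaxed molecules of the two sides: that is either member's reaction energy; the reaction energies compared are electronic ones, for the gas phase.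

For the reaction energy at B3LYP/def2-SVP the calculation returns -28.4 kcal/mol for the methoxycarbonyl member and -25.4 kcal/mol for the cyclopropyl member; the two differ by 3.0 kcal/mol, with the methoxycarbonyl member the lower.

At B3LYP-D3(BJ)/def2-SVP the methoxycarbonyl member shows a reaction energy of -35.3 kcal/mol, the cyclopropyl member one of -30.6 kcal/mol: the methoxycarbonyl member is lower in reaction energy by 4.7 kcal/mol.

The cyclopropyl member's reaction energy less the methoxycarbonyl member's equals the energy of an exchange on paper, in which the cyclopropyl member's reaction runs forwards and the methoxycarbonyl member's backwards.

As the level changes, the methoxycarbonyl member's reaction energy shifts by -6.9 kcal/mol, the cyclopropyl member's by -5.2 kcal/mol: the difference goes from +3.0 kcal/mol to +4.7 kcal/mol, a change of 1.7 kcal/mol.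

For 828 counted pairs from 470 reactions of the class, by size, reaction energies shift by 5.6 kcal/mol in the median and differences change by 0.5 kcal/mol; eight in ten differences change by no more than 1.1 kcal/mol; for the 572 pairs that can be ranked at B3LYP/def2-SVP, the ranking at B3LYP-D3(BJ)/def2-SVP is the same in 503, reversed in 1 and too close to call in 68; this pair is one of the pairs counted for the class.

In the case of one more pair from this class, no correction is applied: the difference at B3LYP/def2-SVP is taken over at B3LYP-D3(BJ)/def2-SVP, and eight times out of ten that misses by 1.1 kcal/mol or less; the ranking is kept in 503 of 572 ranked pairs; a difference changes by 0.5 kcal/mol in the median, a reaction energy on its own shifts by 5.6 kcal/mol: at least twice as much; the accuracy of either level is not what these counts test.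

For this pair the rule is off by 1.7 kcal/mol, a miss outside the 1.1 kcal/mol that covers eight pairs in ten; at B3LYP/def2-SVP as at B3LYP-D3(BJ)/def2-SVP, the lower reaction energy belongs to the methoxycarbonyl member.

How often such an estimate holds was counted on some computed cases of the class; for further cases it may hold less often.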